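Note to self, this step: `c1cc([C:3]([C:7]2=[C:2]([CH3:1])CCCC2)=[O:8])ccn1>>c1cc(/[C:3](=[C:7]2\CCCC[C:2]2=[CH2:1])[OH:8])ccn1`. The forecaster pictured a hydrogen migrating from the methyl carbon C1 across a conjugated chain to the carbonyl oxygen O8. The forecaster pictured H1, C1, C2, C7, C3 and O8 as one cyclic array.

As drawn, from left to right, this step is a [1,5] sigmatropic shift of hydrogen from a methyl group, cis to the carbonyl group, to the oxygen of an enone or enal, giving a dienol.

Reading the drawing: the reactant is a six-membered carbon ring with one double bond, a methyl group on one alkene carbon and a pyridyl ketone on the other. C1 is the methyl carbon on C2, C7 is the ring carbon bearing C3, and O8 is the carbonyl oxygen on C3. H1-C1 breaks and H1-O8 forms. C1-C2 rises to a double bond and C2-C7 drops to a single bond. C7-C3 rises to a double bond and C3-O8 drops to a single bond. The product carries an exocyclic methylene group at C2 and a hydroxyl group on C3, and the pyridine ring stays on C3.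

Now the reasoning toward the barrier. The forecaster reasoned that the hydrogen would have to move with the carbon-hydrogen bond largely broken and the oxygen-hydrogen bond only partly formed. The atoms of the array should have to flatten, and the forecaster mistakenly held that this should disrupt the conjugation of the enone, which flattening in fact favours. The forecaster argued that the pyridine ring should stabilise the developing double bond at C3 and the dienol, lowering the barrier slightly. The forecaster judged a ketone to be a stronger arrangement than an enol, and it concluded that the product would stay uphill. So the transition state should lie on the product side of the path, with the carbon-hydrogen bond well stretched. A late transition state would mean an oxygen-hydrogen bond already close to full formation. The forecaster expected the oxygen-hydrogen distance to come out shorter than the carbon-hydrogen distance because oxygen forms shorter bonds to hydrogen. The forecaster concluded with one figure for the barrier and one for each distance.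

On to the calculation. For all the energies, here the level is ωB97X-D/def2-TZVP//B3LYP-D3(BJ)/def2-SVP in the gas phase, energies are told in free energy (low modes after Grimme, 1 M) and a barrier is measured from the minimum at the reactant end of the path, save where something else is named. The hydrogen transfer costs a barrier that comes to 30.5 kcal/mol above the minimum at the reactant end of the path, in free energy (low modes after Grimme, 1 M) at ωB97X-D/def2-TZVP//B3LYP-D3(BJ)/def2-SVP in the gas phase. The blind forecast of 38.0 kcal/mol for the barrier in free energy (low modes after Grimme, 1 M) above the minimum at the reactant end of the path at ωB97X-D/def2-TZVP//B3LYP-D3(BJ)/def2-SVP in the gas phase was 7.5 kcal/mol too high. The step as a whole carries a reaction energy of 16.1 kcal/mol between the minima at the two ends of the path, in free energy (low modes after Grimme, 1 M) at ωB97X-D/def2-TZVP//B3LYP-D3(BJ)/def2-SVP in the gas phase.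

Next the geometry of the moving hydrogen. The carbon side shows an H1-C1 distance of 1.10 Å at the reactant end of the path and an H1-C1 distance of 1.38 Å at the transition state. The forecast of 1.40 Å for H1-C1 was 0.02 Å too long, which counts as a hit. The oxygen side shows an H1-O8 distance of 0.97 Å at the product end of the path and an H1-O8 distance of 1.23 Å at the transition state. The forecast of 1.22 Å for H1-O8 was 0.01 Å too short, which counts as a hit.

Now the electrons, and a convention for my later self: the charges are IAO charges and the bond orders are of Wiberg's kind, in the IAO basis, at B3LYP-D3(BJ)/def2-SVP. The migrating hydrogen carries 0.14 e on H1 at the reactant end of the path and 0.27 e on H1 at the transition state. The methyl carbon shows -0.39 e on C1 at the reactant end of the path and -0.46 e on C1 at the transition state. The oxygen shows -0.40 e on O8 at the reactant end of the path and -0.43 e on O8 at the transition state.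

Around the chain, the saddle point has a C1-C2 bond order of 1.36 and a C2-C7 bond order of 1.35. It also has a C7-C3 bond order of 1.35 and a C3-O8 bond order of 1.38. The hydrogen itself is held by an H1-C1 bond order of 0.43 and an H1-O8 bond order of 0.43. Along the path the bonds change in one stage. At the transition state, H1-C1 and H1-O8 are about equally far along, with a synchronicity of 0.96 at the transition state. H1-C1 has made 56% of its change in bond order at the transition state, and H1-O8 has made 53% of its change in bond order. On average the two forming and breaking bonds stand at 55% of their change in bond order.

That leaves the position along the path. The blind forecast that the transition state would be late does not hold: the transition state is central.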